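Question: for the addition of `[O-:7][N+:1]#[C:9]Cl` to `CC(=O)O[C:6]1=[CH:3]CCCC1`, how does the computed barrier differ from one level of theory to another when the geometries are kept?

Answer. Two bonds have to be made: C9-C6 forms and O7-C3 forms. Nothing is cleaved outright. In the drawn structures C9-N1 drops to a double bond, and C6-C3 drops to a single bond. The labelled reaction is `Cl[C:9]#[N+:1][O-:7].CC(=O)O[C:6]1=[CH:3]CCCC1>>CC(=O)O[C@:6]12CCCC[C@H:3]1[O:7][N:1]=[C:9]2Cl`. C9 carries the chlorine atom and is joined through N1 to O7, which bears the formal negative charge; N1 bears the positive one. C6 carries the acetoxy group and C3 carries a hydrogen atom; both belong to the six-membered carbon ring of `CC(=O)O[C:6]1=[CH:3]CCCC1`. In the product `CC(=O)O[C@:6]12CCCC[C@H:3]1[O:7][N:1]=[C:9]2Cl` the atoms C6 and C3 are shared by that carbon ring and a new ring that holds O7, N1 and C9. At the saddle point the reacting atoms form a ring of five atoms.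

The saddle point and the minima on both sides were optimised at B3LYP-D3(BJ)/def2-SVP in the gas phase; every other level is a single point on those geometries. Three things are open. By how much does the barrier differ at each of the other levels? What does the dispersion term contribute? What are the barriers themselves?

An energy now needs its convention: what follows is electronic energy at B3LYP-D3(BJ)/def2-SVP in the gas phase wherever nothing else is named, with each barrier counted from the separated molecules.

The shifts come before the barriers, and the dispersion term opens them: at B3LYP-D3(BJ)/def2-SVP, in electronic energy, the D3(BJ) dispersion term lowers the barrier, counted from the separated molecules, by 8.6 kcal/mol. Next the basis set is exchanged while the name of the functional stays: in electronic energy in the gas phase, the change from B3LYP-D3(BJ)/def2-SVP to B3LYP-D3(BJ)/def2-TZVP//B3LYP-D3(BJ)/def2-SVP raises the barrier, counted from the separated molecules, by 2.2 kcal/mol. Then come the three remaining levels. For the one that comes next, in electronic energy in the gas phase, the change from B3LYP-D3(BJ)/def2-SVP to M06-2X/6-31G(d)//B3LYP-D3(BJ)/def2-SVP raises the barrier, counted from the separated molecules, by 4.3 kcal/mol. For the one after it, in electronic energy in the gas phase, the change from B3LYP-D3(BJ)/def2-SVP to PBE0-D3(BJ)/def2-TZVP//B3LYP-D3(BJ)/def2-SVP raises the barrier, counted from the separated molecules, by 3.1 kcal/mol. For the one that remains, in electronic energy in the gas phase, the change from B3LYP-D3(BJ)/def2-SVP to ωB97X-D/def2-TZVP//B3LYP-D3(BJ)/def2-SVP raises the barrier, counted from the separated molecules, by 7.6 kcal/mol.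

Now the barriers, in the same order. The geometry's own level yields a barrier of 7.8 kcal/mol in electronic energy above the separated molecules at B3LYP-D3(BJ)/def2-SVP in the gas phase. With the dispersion term left out, the calculation on those geometries has a barrier of 16.3 kcal/mol in electronic energy above the separated molecules at B3LYP/def2-SVP//B3LYP-D3(BJ)/def2-SVP in the gas phase. The exchanged basis set brings a barrier of 10.0 kcal/mol in electronic energy above the separated molecules at B3LYP-D3(BJ)/def2-TZVP//B3LYP-D3(BJ)/def2-SVP in the gas phase. The level that comes next yields a barrier of 12.1 kcal/mol in electronic energy above the separated molecules at M06-2X/6-31G(d)//B3LYP-D3(BJ)/def2-SVP in the gas phase. Then stands a barrier of 10.9 kcal/mol in electronic energy above the separated molecules at PBE0-D3(BJ)/def2-TZVP//B3LYP-D3(BJ)/def2-SVP in the gas phase. The row of barriers ends with a barrier of 15.4 kcal/mol in electronic energy above the separated molecules at ωB97X-D/def2-TZVP//B3LYP-D3(BJ)/def2-SVP in the gas phase.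

The reaction energies are kept apart from the barriers. How much energy separates the two sides of the equation? The optimisation level has a reaction energy of -52.7 kcal/mol in electronic energy between the separate, relaxed molecules of the two sides at B3LYP-D3(BJ)/def2-SVP in the gas phase. With the dispersion term left out, the same geometries have a reaction energy of -43.3 kcal/mol in electronic energy between the separate, relaxed molecules of the two sides at B3LYP/def2-SVP//B3LYP-D3(BJ)/def2-SVP in the gas phase. For the exchanged basis set the result is a reaction energy of -47.8 kcal/mol in electronic energy between the separate, relaxed molecules of the two sides at B3LYP-D3(BJ)/def2-TZVP//B3LYP-D3(BJ)/def2-SVP in the gas phase. The remaining three levels are taken one by one, beginning with a reaction energy of -64.1 kcal/mol in electronic energy between the separate, relaxed molecules of the two sides at M06-2X/6-31G(d)//B3LYP-D3(BJ)/def2-SVP in the gas phase. Next stands a reaction energy of -55.0 kcal/mol in electronic energy between the separate, relaxed molecules of the two sides at PBE0-D3(BJ)/def2-TZVP//B3LYP-D3(BJ)/def2-SVP in the gas phase. The series closes with a reaction energy of -53.5 kcal/mol in electronic energy between the separate, relaxed molecules of the two sides at ωB97X-D/def2-TZVP//B3LYP-D3(BJ)/def2-SVP in the gas phase.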